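Notes for later, on one step.

The forecaster saw the two structures, the bonds that change, the level and the medium. It saw no number of the calculation. Start where it started, with the drawing: `FC(F)(F)c1ccc([N:5]=[N+:6]=[N-:7])cc1.FC(F)C[C:3]#[CH:1]>>FC(F)C[c:3]1[n:7][n:6][n:5](-c2ccc(C(F)(F)F)cc2)[cH:1]1`. As drawn, from left to right, this step is a 1,3-dipolar cycloaddition of an azide to an alkyne. Partner A is `[N-:7]=[N+:6]=[N:5]c1ccc(C(F)(F)F)cc1`, which bears N5, N6 and N7, and partner B is `[CH:1]#[C:3]CC(F)F`, which bears C1 and C3.

Read the drawing atom by atom. N5 sits on the benzene ring, opposite the trifluoromethyl group. N6 carries the formal plus charge and N7 the formal minus charge. C1 is the terminal alkyne carbon and still bears its hydrogen. C3 is the internal alkyne carbon, and a methylene group links it to the difluoromethyl group. N5-C1 forms and N7-C3 forms. The product ring has five members, three nitrogens and two carbons. The aryl ring and the fluorinated chain keep their connections. The drawing gives no energy, no length at the saddle point and no position along the path. Those are the gaps to fill by reasoning.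

The forecaster judged that the substituents would do little electronically. It reasoned that the trifluoromethyl group would make the azide a slightly better acceptor, and it thought that the difluoromethyl group would work in the opposite sense. The forecaster concluded that the net effect would be small. The barrier should then be that of an unactivated terminal alkyne meeting an aryl azide. On the lengths, the forecaster thought that C1 would be the more accessible carbon. It reasoned that N5 would be the better bond partner. N5-C1 should then be the shorter forming bond, and N7-C3 should be the longer one. The forecaster pictured both forming bonds still well beyond their final lengths. It concluded that the transition state would be central.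

Now the calculation. The saddle point between the two ends has a single imaginary frequency of 392i cm-1, and the path has a single stage. The level is ωB97X-D/def2-TZVP//B3LYP-D3(BJ)/def2-SVP in the gas phase, the energies are given in electronic energy and a barrier is counted from the separated molecules, unless something else is named.

Start with what the two partners pay to reach that saddle point. The electronic distortion energy of partner A at B3LYP-D3(BJ)/def2-SVP in the gas phase, 19.3 kcal/mol, is larger than that of partner B, 8.1 kcal/mol. Against those two costs stands an electronic interaction energy of -13.7 kcal/mol between the two distorted partners at the transition state at B3LYP-D3(BJ)/def2-SVP in the gas phase. The 19.3 kcal/mol of electronic energy to distort partner A, the 8.1 kcal/mol of electronic energy to distort partner B and the electronic interaction energy of -13.7 kcal/mol between them add up to the barrier of 13.7 kcal/mol in electronic energy above the separated molecules at B3LYP-D3(BJ)/def2-SVP in the gas phase. For the height of the step itself, the figure to keep is a barrier that comes to 21.8 kcal/mol above the separated molecules, in electronic energy at ωB97X-D/def2-TZVP//B3LYP-D3(BJ)/def2-SVP in the gas phase. The blind forecast of 25.0 kcal/mol for the barrier in electronic energy above the separated molecules at ωB97X-D/def2-TZVP//B3LYP-D3(BJ)/def2-SVP in the gas phase turned out 3.2 kcal/mol too high. At the far end of the step lies a reaction energy that comes to -71.3 kcal/mol between the separate, relaxed molecules of the two sides, in electronic energy at ωB97X-D/def2-TZVP//B3LYP-D3(BJ)/def2-SVP in the gas phase.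

Next, the frontier orbitals of the separate partners. The gap from the HOMO of partner B to the LUMO of partner A at B3LYP-D3(BJ)/def2-SVP, 6.1 eV, is smaller than the gap from the HOMO of partner A to the LUMO of partner B at B3LYP-D3(BJ)/def2-SVP, 7.5 eV. For everything on charge and bonding from here on, charges are IAO charges and bond orders are Wiberg bond orders in the IAO basis, at B3LYP-D3(BJ)/def2-SVP. Across the pair, partner A has taken up 0.05 e of charge at the transition state, and partner B has given up 0.05 e of charge at the transition state. Atom by atom, take the nitrogen on the aryl ring. The start of the path has a charge of -0.24 e on N5 at the reactant end of the path, and the saddle point has a charge of -0.17 e on N5 at the transition state. Now the terminal carbon: the start has a charge of -0.22 e on C1 at the reactant end of the path, and the saddle point has a charge of -0.17 e on C1 at the transition state.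

Now the two forming bonds, one at a time. The optimised structure has N5-C1 measuring 2.21 Å. The forecast of 2.20 Å for N5-C1 turned out 0.01 Å too short, which counts as a hit. The bond at the other end of the alkyne shows N7-C3 measuring 2.16 Å. The forecast of 2.32 Å for N7-C3 turned out 0.16 Å too long. Set side by side, N7-C3 at the transition state, 2.16 Å, is shorter than N5-C1, 2.21 Å. For scale, the closed ring has N5-C1 measuring 1.36 Å at the product end of the path and N7-C3 measuring 1.37 Å.

Then the motion through the saddle point. N5-C1 makes up 30% of the stretching of the two forming bonds in the imaginary mode, and N7-C3 makes up 70% of the stretching of the two forming bonds in the imaginary mode.

How far have the bonds come? The bond order of N5-C1 at the transition state, 0.27, and that of N7-C3, 0.30, are about the same. Inside the partners sit an N6-N7 bond order of 2.10 at the transition state and a C1-C3 bond order of 2.53. N5-C1 has made 22% of its change in bond order, and N7-C3 has made 23% of its change in bond order. N7-C3 and N5-C1 are about equally far along at the transition state. On average the two forming bonds stand at 22% of their change in bond order at the transition state. The blind forecast that the transition state would be central does not hold: the saddle point is early.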